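Which bonds change in the step `CC(=O)[CH:7]=[N+:8]=[N-:2].C[C:5](C1CC1)=[CH2:4]>>CC(=O)[C@@H:7]1[N:8]=[N:2][CH2:4][C@@:5]1(C)C1CC1`, and how high is its barrier? On one side stands the diazo compound `CC(=O)[CH:7]=[N+:8]=[N-:2]`. Its carbon C7 bears one hydrogen and an acetyl group, which places a carbonyl carbon directly next to C7. C7 is also joined to the central nitrogen N8, which carries a formal positive charge, and the terminal nitrogen N2 carries a formal negative charge. On the other side stands the alkene `[CH2:4]=[C:5](C)C1CC1`. Its C4 end is a methylene, and C5, the other end of the double bond, bears a methyl group and a cyclopropyl group. As drawn, from left to right, this step is a 1,3-dipolar cycloaddition of a diazo compound to an alkene.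

Two bonds form. C7-C5 joins the diazo carbon to the alkene carbon that bears the two groups, and N2-C4 joins the terminal nitrogen to the methylene end. C7-N8 drops to a single bond, and C5-C4 drops to a single bond. The bond between N8 and N2 is drawn double on both sides of the arrow. The acetyl group, the methyl group and the cyclopropyl ring stay as drawn, and none of their bonds stands among those that change. New in the product is a five-membered ring of C7, N8, N2, C4 and C5, with no formal charge on either nitrogen. C7 now bears its hydrogen, its acetyl group, N8 and C5. C5 bears its methyl and cyclopropyl groups, C7 and C4, and both C5 and C7 are drawn as stereocentres. C4 is now a ring methylene between C5 and N2.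

Barriers from the separated molecules, in electronic energy, in the gas phase, on geometries optimised at B3LYP-D3(BJ)/def2-SVP. 16.5 kcal/mol at B3LYP-D3(BJ)/def2-SVP, 20.7 kcal/mol at B3LYP-D3(BJ)/def2-TZVP: this step's barrier moves by +4.2 kcal/mol between the two. Over 633 steps of the class, computed alike, that change has a median of +2.9 kcal/mol; its middle eight tenths run from +2.1 kcal/mol to +4.3 kcal/mol: this step lies inside that span. In eight of ten or more of these steps the class's median, added to the barrier at B3LYP-D3(BJ)/def2-SVP, gave the barrier at B3LYP-D3(BJ)/def2-TZVP to within 1.4 kcal/mol: on a next step of the class computed alike allow for that much. Held against this step: the sum, 19.4 kcal/mol, lies 1.3 kcal/mol from the barrier at B3LYP-D3(BJ)/def2-TZVP, 20.7 kcal/mol: inside the allowance.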